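`Fc1c(F)c(F)c([C:4]([CH:6]=[C:8]=[O:2])=[O:5])c(F)c1F.CO[C:3]#[CH:9]>>CO[c:3]1[o:5][c:4](-c2c(F)c(F)c(F)c(F)c2F)[cH:6][c:8](=[O:2])[cH:9]1`

`c1cc([C:4]([CH:6]=[C:8]=[O:2])=[O:5])co1.CO[C:3]#[CH:9]>>CO[c:3]1[o:5][c:4](-c2ccoc2)[cH:6][c:8](=[O:2])[cH:9]1`

Each of the two reactions drawn here, read from left to right, is a [4+2] cycloaddition of an alpha-oxoketene with an alkyne to a 4H-pyran-4-one.

The pentafluorophenyl member and the 3-furyl member share one alkyne partner and one reacting skeleton. The alkyne is methoxyacetylene: C3 carries the methoxy group, C9 carries a hydrogen, and a triple bond joins C3 and C9. In the alpha-oxoketene, the ketone carbon C4 is doubly bonded to O5 and singly bonded to C6, which bears a hydrogen. C6 is doubly bonded to the ketene carbon C8, and C8 is doubly bonded to O2. Two bonds form, O5-C3 and C8-C9, and no bond breaks. As drawn in the products, C4-C6 is a double bond, O5-C4 and C6-C8 are single bonds, and C3-C9 is a double bond. O2 remains outside the new ring as the carbonyl oxygen on C8. The one change between the members is the group on C4. In the pentafluorophenyl member it is a benzene ring with fluorine on all five carbons that are free to carry a substituent; in the 3-furyl member it is a five-membered ring with one oxygen atom. C4 forms no new bond to another atom, and it stands next to O5, which does. Each product is a six-membered ring containing one oxygen atom, with the methoxy group and the varied group on the two ring carbons flanking that oxygen.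

The zero of both barriers is the separated molecules; every barrier below is an electronic energy in the gas phase; each structure is the one optimised at B3LYP-D3(BJ)/def2-SVP, whatever the level of its energy; no lower barrier is named where the two lie within 1.0 kcal/mol.

At M06-2X/def2-TZVP one finds a barrier of 8.1 kcal/mol for the pentafluorophenyl member and of 10.4 kcal/mol for the 3-furyl member; the pentafluorophenyl member's is the lower by 2.3 kcal/mol.

At ωB97M-V/def2-TZVP, the pentafluorophenyl member has a barrier of 7.7 kcal/mol and the 3-furyl member one of 10.1 kcal/mol: the two lie 2.4 kcal/mol apart, and the pentafluorophenyl member has the lower barrier.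

From M06-2X/def2-TZVP to ωB97M-V/def2-TZVP the pentafluorophenyl member's barrier moves by -0.4 kcal/mol and the 3-furyl member's by -0.3 kcal/mol; the 3-furyl member's barrier less the pentafluorophenyl member's makes a gap of +2.3 kcal/mol before the change and of +2.4 kcal/mol after, a move of 0.1 kcal/mol.

Taking the counted pairs of the class together, 333 pairs of 229 reactions, the median size of a barrier's move is 0.9 kcal/mol, that of a gap's move 0.3 kcal/mol; 0.5 kcal/mol or less holds for eight of ten gaps; where the gap is called at M06-2X/def2-TZVP, in 231 pairs, the order holds at ωB97M-V/def2-TZVP in 212, turns in none and is too close to call in 19; the count holds this pair too.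

As for a further pair of this class, the gap at M06-2X/def2-TZVP carries over to ωB97M-V/def2-TZVP as it is, within 0.5 kcal/mol in eight cases of ten; a barrier by itself moves by 0.9 kcal/mol in the median, at least twice as far as a gap (0.3 kcal/mol); these numbers are on the change of level alone, not on how true either level is.

This pair's gap moves by 0.1 kcal/mol, within the 0.5 kcal/mol that eight of ten keep; and the order stands: the lower barrier is the pentafluorophenyl member's at M06-2X/def2-TZVP and at ωB97M-V/def2-TZVP.

How often such an estimate holds was counted on some computed cases of the class; for further cases it may hold less often.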